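The first thought on seeing this reaction concerns the pyridone: `C[C@@H](O)[C@H]1C(=O)N2C(C(=O)O)=C(S[C@H]3C[C@@H](CSc4nncn4C)[N@@H+:6]([C@@:10](Oc4ccccc4)(OC(C)(C)C)[O-:8])C3)[C@H](C)[C@H]12.c1ccc[nH:3][c:2]1=[O:11]>>c1(O[C@:10]([OH:8])([N:6]2[C@@H](C[C@H](SC3[C@@H]([C@@H]4[C@H](C(N4C=3C(O)=O)=O)[C@@H](C)O)C)C2)CSc2nncn2C)OC(C)(C)C)ccccc1.[OH:11][c:2]1[n:3]cccc1`. The forecaster pictured that molecule as a shuttle with two working ends. In kind, the step is a proton relay through 2-pyridone that turns a zwitterionic tetrahedral adduct into the neutral form.

The substrate carries a five-membered saturated ring that contains one nitrogen and bears a sulfur on one carbon. That nitrogen is N6; it bears H6 and a positive charge, and it is bonded to C10. C10 carries O8, which bears a negative charge. C10 also carries a phenoxy group and a tert-butoxy group. The pyridone has H3 on its ring nitrogen N3, and its carbon C2 is double-bonded to O11. As drawn, O8-H3 and H6-O11 form, while N6-H6 and N3-H3 break. No bond between heavy atoms forms or breaks in the drawing. In the products, N6 is neutral and O8 is a hydroxyl oxygen. The other product is a hydroxypyridine with the former H6 on O11 and a ring nitrogen N3 that has no hydrogen.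

The forecaster reasoned that separated charges on nearby atoms should be very unfavourable in the gas phase. It argued that the alkoxide at O8 should be a very strong base and that the ammonium at N6 should be a strong acid. The forecaster concluded that the barrier should be mainly the cost of tightening the ring of contacts and of moving heavy atoms. No real electronic hindrance should stand behind it. For the two protons, the forecaster reasoned that the pull of O8 on H3 should be the strongest, because the charge-driven attraction should be greatest there. The bond N3-H3 should therefore be stretched at the transition state. H6 should belong mainly to N6 there, but O11 should draw it in as that oxygen grows more basic. The H6-O11 distance should be short for a weak contact and should stop short of a covalent bond.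

Now the calculation. A neural network potential named OrbMol v2 gave the energies and structures. Gas-phase electronic energy is meant, measured from the reactant-side minimum; at the start of the path the molecules lie together as one complex. For the step as a whole there is a reaction energy of -1.2 kcal/mol, between the minima at either end, where the products stay together as one complex. The climb comes out as a barrier of 6.3 kcal/mol; the blind guess of 2.5 kcal/mol for the barrier ended up 3.8 kcal/mol too low. One arrangement and conformer of the partners was followed, and a lower one may exist.

The geometry comes next. GFN2-xTB supplied the Wiberg bond orders. The breaking bonds show N6-H6 of length 1.05 Å at the path's start and N3-H3 measuring 1.05 Å at the path's reactant end. The forming bonds show O8-H3 at 1.00 Å at the end of the path and H6-O11 measuring 1.00 Å at the path's end. What does the saddle point look like between these two pictures? The bonds to the oxygens carry an O8-H3 bond order of 0.46 at the saddle point and an H6-O11 bond order of 0.37. The bonds to the nitrogens carry an N6-H6 bond order of 0.51 and an N3-H3 bond order of 0.41. Among the bonds between heavy atoms, the same structure has a C10-O8 bond order of 1.14 and an O11-C2 bond order of 1.32. On the nitrogen side, N6-H6 at the saddle, 1.22 Å, is shorter than N3-H3, 1.29 Å. The blind guess of 1.20 Å for N3-H3 in the transition state came out 0.09 Å too short. On the oxygen side, H6-O11 at the saddle point, 1.28 Å, is longer than O8-H3, 1.19 Å. The blind guess of 1.40 Å for H6-O11 at the saddle turned out 0.12 Å too long. The potential mimics ωB97M-V in def2-TZVPD. A fit to DFT on steps of this kind lowered the energy of the saddle point by three tenths of a kcal/mol. Zero-point energy is not part of the electronic energies, while a hydrogen moves in this step.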